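`CCC[C:5]#[N+:3][CH-:7]/[C:1](C(F)(F)F)=[N:2]/C`

Both reacting atoms carry a group as drawn: a propyl group sits on C5 and a methyl group on N2, while a trifluoromethyl group sits on C1, next to N2, and one hydrogen on C7, in the reaction `CCC[C:5]#[N+:3][CH-:7]/[C:1](C(F)(F)F)=[N:2]/C>>CCC[c:5]1[n:3][cH:7][c:1](C(F)(F)F)[n:2]1C`. The step drawn here, read from left to right, is a ring closure of a C-imidoyl nitrile ylide to an imidazole. The reactant is an open chain, and C5 and N2 are its two reacting ends, with no bond between them on this side. Its drawing has a formal positive charge on N3 and a formal negative charge on C7. C5-N3 is drawn as a triple bond, C7-C1 as a single bond and C1-N2 as a double bond. The product is a neutral imidazole with a ring of five atoms. C5-N2 is the new bond, and it closes that ring. No connection between two atoms is lost in the step. Written with alternating bonds, the product has C5-N3 as a double bond. In the same drawing, C7-C1 rises to a double bond and C1-N2 drops to a single bond. The formal charges on N3 and C7 are gone on the product side. Each side of the step is one molecule, and both hold the same atoms. Energies, geometries and harmonic frequencies alike come from B3LYP-D3(BJ)/def2-SVP, gas phase; both reaction energies are differences between the reactant and the product, each at its lowest located minimum, product side less reactant side; throughout this class one molecule becomes another. The correction of this step is +2.8 kcal/mol: its reaction energy is -61.6 kcal/mol in electronic energy and -58.8 kcal/mol with zero-point energy. Zero-point energy is what vibrations hold even at absolute zero, and the correction is its change from the reactant side to the product side; as many molecules leave as entered, and what changes is how stiff the vibrations are. Whatever the class, over 17,607 computed steps in which one molecule becomes another, the largest with 26 non-hydrogen atoms, the corrections have their median at 0.0 kcal/mol; -0.9 kcal/mol to +1.9 kcal/mol holds four in five; for any such step of a class not counted here the rule by the count of molecules lets the electronic reaction energy stand as the estimate; margin 1.9 kcal/mol. In this one class 77 steps are counted: median correction +3.0 kcal/mol, four fifths of them between +2.7 kcal/mol and +3.3 kcal/mol; the step told here stands inside that range. Knowing the class sharpens the estimate: add 3.0 kcal/mol to the electronic reaction energy of a further step to reach the one with zero-point energy, margin 0.3 kcal/mol, that range's farthest reach from its median, which covers at least four in five of the counted steps; a margin here is on the correction alone, not on the reaction energy's own accuracy. This step by the count of molecules: -61.6 kcal/mol unchanged, against -58.8 kcal/mol from the calculation, a gap of 2.8 kcal/mol, outside the count's margin of 1.9 kcal/mol. The class's rule, worked likewise: -61.6 kcal/mol plus 3.0 kcal/mol gives -58.6 kcal/mol, and that lies 0.2 kcal/mol from the computed -58.8 kcal/mol, inside the class's margin of 0.3 kcal/mol; of the two the class's rule lands nearer. With the geometries unchanged, a better level, ωB97M-V/def2-TZVP, gives this step an electronic reaction energy of -69.8 kcal/mol.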